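`C[C:7](C(F)(F)F)=[CH2:9].O=[N+]([O-])c1cccc([C:3](=[O:2])[O:6][OH:1])c1>>C[C@@:7]1(C(F)(F)F)[CH2:9][O:1]1.O=[N+]([O-])c1cccc([C:3]([OH:2])=[O:6])c1`

`C[C:7](C)=[CH2:9].O=[N+]([O-])c1cccc([C:3](=[O:2])[O:6][OH:1])c1>>C[C:7]1(C)[CH2:9][O:1]1.O=[N+]([O-])c1cccc([C:3]([OH:2])=[O:6])c1`

Each of the two reactions drawn here, read from left to right, is an epoxidation of an alkene by a peracid (the Prilezhaev reaction).

What stays the same in both reactions is the oxidant, a peroxy acid: a benzene ring bears a nitro group meta to the carbonyl carbon C3, which is double-bonded to O2 and single-bonded to O6, with O6 joined to O1 and O1 to H1. Also shared is the alkene's methylene end, C9, double-bonded to C7, and one methyl group on C7. In the trifluoromethyl member and the methyl member alike, three bonds form: C9-O1, C7-O1 and H1-O2. Two bonds break: O1-H1 and O1-O6. The C9-C7 bond drops to a single bond, C3-O2 drops to a single bond, and O6-C3 rises to a double bond. The one group that is changed sits on C7: the trifluoromethyl member carries a trifluoromethyl group there, the methyl member another methyl group. The changed group therefore stands directly on a reacting atom, one that gains a bond to O1. The products are an epoxide and a carboxylic acid. Each epoxide is a three-membered ring of two carbon atoms and one oxygen atom. The acid is meta-nitrobenzoic acid in both reactions, with the former H1 on O2 and O6 as its carbonyl oxygen. The epoxide of the trifluoromethyl member has four different groups on C7 and is drawn as one enantiomer; that of the methyl member has two methyl groups on C7.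

All barriers here are electronic energies in the gas phase; a gap is called only where it is larger than 1.0 kcal/mol; each structure is the one optimised at B3LYP-D3(BJ)/def2-SVP, whatever the level of its energy; the two barriers have the same kind of zero: the separated molecules.

For the trifluoromethyl member the barrier at M06-2X/def2-TZVP is 29.2 kcal/mol, for the methyl member it is 22.3 kcal/mol, a gap of 6.9 kcal/mol with the methyl member as the lower.

At ωB97M-V/def2-TZVP the calculation gives 24.7 kcal/mol for the trifluoromethyl member and 18.3 kcal/mol for the methyl member: the methyl member has the lower barrier, by 6.4 kcal/mol.

The trifluoromethyl member's barrier moves by -4.5 kcal/mol from M06-2X/def2-TZVP to ωB97M-V/def2-TZVP, the methyl member's by -4.0 kcal/mol; with its sign, as the methyl member's barrier less the trifluoromethyl member's, the gap reads -6.9 kcal/mol and then -6.4 kcal/mol: a move of 0.5 kcal/mol.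

Taking the counted pairs of the class together, 570 pairs of 412 reactions, by size, the median move is 4.1 kcal/mol for a barrier and 0.2 kcal/mol for a gap, and eight gaps of ten move by 0.5 kcal/mol or less; where the gap is called at M06-2X/def2-TZVP, in 443 pairs, the order holds at ωB97M-V/def2-TZVP in 422, turns in none and is too close to call in 21; this pair is one of those counted.

If a further pair of this class is in question, the gap at M06-2X/def2-TZVP carries over to ωB97M-V/def2-TZVP as it is, within 0.5 kcal/mol in eight cases of ten; a barrier by itself moves by 4.1 kcal/mol in the median, at least twice as far as a gap (0.2 kcal/mol); how true either level is lies outside these numbers.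

Worked on this pair: a move of 0.5 kcal/mol, within the allowance of 0.5 kcal/mol; the pair's order holds: the methyl member has the lower barrier at M06-2X/def2-TZVP and at ωB97M-V/def2-TZVP.

How often such an estimate holds was counted on some computed cases of the class; for further cases it may hold less often.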